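The question is how high the barrier of the step `CO[c:3]1[cH:9][cH:7]o[cH:1]1.Fc1cc(F)cc(C[CH:8]=[O:4])c1>>CO[C:3]1=[CH:9][C@@H:7]2O[C@H:1]1[O:4][C@@H:8]2Cc1cc(F)cc(F)c1` stands, and how that figure depends on the kind of energy and on the point from which it is counted.

In the furan ring the methoxy group sits on C3, next to C1, and C1 is also bonded to the ring oxygen. The other carbon on that oxygen is C7, which is joined to C9. In the aldehyde C8 is double-bonded to O4 and is joined through a methylene group to the difluorophenyl ring. The two new bonds are C7-C8 and C1-O4. C8-O4, C7-C9 and C3-C1 drop to single bonds, and C9-C3 rises to a double bond. At the transition state the reacting atoms form a ring of six atoms, in the endo arrangement.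

As drawn, from left to right, this step is a hetero-Diels-Alder reaction of a diene with a heterodienophile.

The forecaster reasoned that the addition should not come easily, since the carbon-oxygen pi bond would be strong and the furan ring would have to give up its stabilisation. The forecaster expected a moderate net release of energy, since two sigma bonds would replace two pi bonds. It reasoned that the lost stabilisation of the ring and the bridged framework would take back much of that gain.

One convention comes first: unless something else is named, barriers are counted from the separated molecules and given in electronic energy, in the gas phase, at ωB97M-V/def2-TZVP//B3LYP-D3(BJ)/def2-SVP. The climb comes out as a 21.8 kcal/mol barrier in electronic energy above the separated molecules at ωB97M-V/def2-TZVP//B3LYP-D3(BJ)/def2-SVP in the gas phase. The blind forecast of 24.0 kcal/mol for the barrier in electronic energy above the separated molecules at ωB97M-V/def2-TZVP//B3LYP-D3(BJ)/def2-SVP in the gas phase lies 2.2 kcal/mol over the calculated value.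

Zero-point energy comes next, with a 23.9 kcal/mol barrier in electronic energy with zero-point energy above the separated molecules at ωB97M-V/def2-TZVP//B3LYP-D3(BJ)/def2-SVP in the gas phase. Enthalpy offers a 23.0 kcal/mol barrier in enthalpy above the separated molecules at ωB97M-V/def2-TZVP//B3LYP-D3(BJ)/def2-SVP in the gas phase. The free energy of activation is the difference in free energy between the saddle point and the starting point, the quantity that enters the rate of a step. Free energy then shows a 38.6 kcal/mol barrier in free energy (harmonic, 1 atm) above the separated molecules at ωB97M-V/def2-TZVP//B3LYP-D3(BJ)/def2-SVP in the gas phase. Handling the low modes differently gives a 39.1 kcal/mol barrier in free energy (low modes after Grimme, 1 atm) above the separated molecules at ωB97M-V/def2-TZVP//B3LYP-D3(BJ)/def2-SVP in the gas phase. The standard state is the last choice, with a 36.7 kcal/mol barrier in free energy (harmonic, 1 M) above the separated molecules at ωB97M-V/def2-TZVP//B3LYP-D3(BJ)/def2-SVP in the gas phase and a 37.2 kcal/mol barrier in free energy (low modes after Grimme, 1 M) above the separated molecules at ωB97M-V/def2-TZVP//B3LYP-D3(BJ)/def2-SVP in the gas phase.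

So far every figure starts from the separated molecules. The other starting point is the complex that the two molecules form. From that minimum the climb is a 27.7 kcal/mol barrier in electronic energy above the complex of the two partners at ωB97M-V/def2-TZVP//B3LYP-D3(BJ)/def2-SVP in the gas phase. The same zero carries a 31.1 kcal/mol barrier in free energy (low modes after Grimme, 1 atm) above the complex of the two partners at ωB97M-V/def2-TZVP//B3LYP-D3(BJ)/def2-SVP in the gas phase.

Where the step leads comes last. The step ends at a -6.3 kcal/mol reaction energy in electronic energy between the separate, relaxed molecules of the two sides at ωB97M-V/def2-TZVP//B3LYP-D3(BJ)/def2-SVP in the gas phase. The blind forecast of -9.0 kcal/mol for the reaction energy in electronic energy between the separate, relaxed molecules of the two sides at ωB97M-V/def2-TZVP//B3LYP-D3(BJ)/def2-SVP in the gas phase lies 2.7 kcal/mol under the calculated value. The path closes with a 4.5 kcal/mol reaction energy in electronic energy between the minima at the two ends of the path at ωB97M-V/def2-TZVP//B3LYP-D3(BJ)/def2-SVP in the gas phase. The geometry level assigns a 10.4 kcal/mol reaction energy in electronic energy between the minima at the two ends of the path at B3LYP-D3(BJ)/def2-SVP in the gas phase.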